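Let me look at what is drawn. The first molecule is `[CH2-:7][N+:5]#[C:8]c1ccc(OC)cc1`. Its C8 carries a methoxyphenyl ring. C8 is triply bonded to N5 as drawn, and N5 bears the formal plus charge. N5 is joined to C7, a bare methylene with the formal minus charge. So C8 and C7 are the two ends, with N5 between them. C8 is the substituted end. The second molecule is `[CH:1]#[C:4]C`. Its triple bond joins C4 and C1. C4 bears a methyl group. C1 bears a hydrogen. So C4 is the substituted carbon and C1 the unsubstituted one.

I see two ways to join these molecules. Each way forms two new bonds, one at each end of the first molecule. One way is the substituted carbon at unsubstituted carbon path. There C8-C1 forms and C7-C4 forms, and the product is `COc1ccc([C:8]2=[N:5][CH2:7][C:4](C)=[CH:1]2)cc1`. The other way is the substituted carbon at substituted carbon path. There C8-C4 forms and C7-C1 forms, and the product is `COc1ccc([C:8]2=[N:5][CH2:7][CH:1]=[C:4]2C)cc1`. Each product holds a five-membered ring. The methoxyphenyl ring stays on C8 on both paths. On one path the methyl-bearing C4 ends up bonded to C7. On the other it ends up bonded to C8.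

Which way should go more readily? Here is what a forecaster expected from the structures alone. The forecaster reasoned that the occupied frontier orbital of the first molecule would be weighted towards C8. It reasoned that C1 would have the larger coefficient in both frontier orbitals of the second molecule. The forecaster judged that the best orbital match would pair C8 with C1 and C7 with C4. It argued that placing C4 beside C8 would twist the aryl ring out of conjugation. The forecaster expected that the substituted carbon at unsubstituted carbon path would have the lower barrier.

What follows is electronic energy at ωB97M-V/def2-TZVP on geometries from B3LYP-D3(BJ)/def2-SVP in the gas phase wherever nothing else is named, with each barrier counted from the separated molecules. On the barriers, the blind forecast that the substituted carbon at unsubstituted carbon path would have the lower barrier does not hold: the barrier in electronic energy above the separated molecules at ωB97M-V/def2-TZVP//B3LYP-D3(BJ)/def2-SVP in the gas phase on the substituted carbon at substituted carbon path, 10.0 kcal/mol, and that on the substituted carbon at unsubstituted carbon path, 10.6 kcal/mol, are about the same.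

Now I go to the saddle points, one path at a time. By bond order is meant the Wiberg bond order in the IAO basis, by charge the IAO charge, at B3LYP-D3(BJ)/def2-SVP. I start with the pair C8-C1 and C7-C4. C7-C4 at the transition state of the substituted carbon at unsubstituted carbon path, 2.50 Å, is longer than C8-C1, 2.44 Å. How far along is each bond? C7-C4 and C8-C1 are about equally far along at the transition state of the substituted carbon at unsubstituted carbon path. Next comes the pair C8-C4 and C7-C1. C8-C4 at the transition state of the substituted carbon at substituted carbon path, 2.51 Å, is longer than C7-C1, 2.40 Å. And their progress? C7-C1 and C8-C4 are about equally far along at the transition state of the substituted carbon at substituted carbon path. Where do the two saddle points lie on the way to the products? The transition state is early in both paths.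

Back to the energies. I set the two barriers side by side. The barrier in electronic energy above the separated molecules at ωB97M-V/def2-TZVP//B3LYP-D3(BJ)/def2-SVP in the gas phase of the substituted carbon at unsubstituted carbon path and that of the substituted carbon at substituted carbon path lie 0.6 kcal/mol apart, which counts as about the same. The substituted carbon at substituted carbon path and the substituted carbon at unsubstituted carbon path lie too close to name a winner.

What differs between the two saddle points? I take the aryl-bearing end, then the methylene end. The charge on C8 at the transition state of the substituted carbon at unsubstituted carbon path, 0.03 e, is more positive than that at the transition state of the substituted carbon at substituted carbon path, 0.00 e. The charge on C7 at the transition state of the substituted carbon at substituted carbon path, -0.22 e, is more positive than that at the transition state of the substituted carbon at unsubstituted carbon path, -0.25 e. The carbons of the second molecule remain. One saddle point carries a charge of -0.25 e on C1 at the transition state of the substituted carbon at unsubstituted carbon path and a charge of -0.06 e on C4. The other carries a charge of -0.27 e on C1 at the transition state of the substituted carbon at substituted carbon path and a charge of -0.04 e on C4.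

What do the two products come to? The reaction energy in electronic energy between the separate, relaxed molecules of the two sides at ωB97M-V/def2-TZVP//B3LYP-D3(BJ)/def2-SVP in the gas phase on the substituted carbon at substituted carbon path, -92.6 kcal/mol, is higher than that on the substituted carbon at unsubstituted carbon path, -94.9 kcal/mol. One more look at the two barriers remains. The barrier in electronic energy above the separated molecules at B3LYP-D3(BJ)/def2-SVP in the gas phase on the substituted carbon at substituted carbon path, 7.3 kcal/mol, and that on the substituted carbon at unsubstituted carbon path, 7.8 kcal/mol, are about the same.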